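In the azimine `C/[N:3]=[N+:7](\C)[N-:2]c1ccccc1Cl` a methyl group sits on N3, a second methyl group on N7, and an ortho-chlorophenyl group on N2. The three nitrogen atoms form the chain N3, N7, N2: a double bond joins N3 to N7, N7 bears the formal positive charge, and N2 bears the formal negative charge. The chlorine stands on the ring carbon next to the one bonded to N2. The alkyne `C[C:9]#[CH:1]` has a methyl group on C9 and a hydrogen on C1, its terminal carbon. The product as drawn is `C[N:3]1[N:7](C)[N:2](c2ccccc2Cl)[CH:1]=[C:9]1C`. The step drawn here, read from left to right, is a 1,3-dipolar cycloaddition of an azimine to an alkyne. Two bonds form, each between an end of the nitrogen chain and an end of the triple bond: N3-C9 joins the methyl-bearing nitrogen to the methyl-bearing carbon, and N2-C1 joins the nitrogen with the aryl group to the carbon with the hydrogen. N3-N7 drops to a single bond. C9-C1, triple in the alkyne, is a double bond in the product. N3, N7, N2, C1 and C9 make up a five-membered ring in which the three nitrogen atoms stand in a row. The drawn product has no formal charges. The methyl groups on N3 and C9 stand on neighbouring ring atoms, as do the aryl group on N2 and the hydrogen on C1. All barriers rest on electronic energies from B3LYP-D3(BJ)/def2-SVP; a solvent model enters by single points alone, on the geometries optimised in the gas phase; barriers are heights above the separated molecules. For this step a barrier of 12.7 kcal/mol in the gas phase stands beside one of 14.4 kcal/mol in a conductor-like polarizable continuum model of toluene: the change of medium shifts the barrier by +1.7 kcal/mol. In the class as counted, 406 steps, a median shift of +2.0 kcal/mol is found, and a span of +0.8 kcal/mol to +3.3 kcal/mol for eight of ten; this step is one of the counted; it lies within that span. For a further step that belongs to this class, add 2.0 kcal/mol to its barrier in the gas phase to estimate the one in the conductor-like model of toluene; that estimate has a margin of 1.3 kcal/mol, the farthest that the span runs from its median; what the margin covers is the shift's spread among the counted steps, not a model's error; the margin of this class is larger than half of its median shift (1.3 kcal/mol against 2.0 kcal/mol): in eight of ten counted steps the barrier shifts the same way, by +0.8 kcal/mol at one end and +3.3 kcal/mol at the other. Taking this step as the case, 12.7 kcal/mol plus 2.0 kcal/mol is 14.7 kcal/mol; the barrier computed in the conductor-like model of toluene is 14.4 kcal/mol; the gap, 0.3 kcal/mol, lies inside the margin; had nothing been added, 1.7 kcal/mol would lie between the two.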